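The ring of atoms in which the bonds change belongs to the reaction `Clc1ccc([C@H:4]([CH2:8][CH:6]=[CH2:7])[CH:2]=[CH2:1])cc1>>Clc1ccc(/[CH:4]=[CH:2]\[CH2:1][CH2:7][CH:6]=[CH2:8])cc1`. At the saddle point the reacting atoms form a ring of six in a chair, running C1, C2, C4, C8, C6, C7 and back to C1. On the left side of the reaction, C4 is the one stereocentre. It carries a hydrogen, a para-chlorophenyl group, a vinyl group made of C2 and C1, and an allyl group made of C8, C6 and C7. The drawn structure therefore holds two carbon-carbon double bonds, C2-C1 and C7-C6, and the single bond C8-C4 links the two three-carbon arms. The methylene ends C1 and C7 are not bonded to each other in the reactant.

Reading across to the right side, C7-C1 forms and joins those two methylene ends. C8-C4 breaks, which separates C4 from C8 and ends the branching at C4. C4-C2 rises to a double bond while C2-C1 drops to a single bond. In the other arm, C6-C8 rises to a double bond while C7-C6 drops to a single bond. Each arm keeps one double bond, and no hydrogen moves from its carbon. The product is an isomer of the reactant with an unbranched chain: the aryl group, then C4, C2, C1, C7, C6 and C8. Its new double bond C4-C2 stands directly on the aryl group and, as drawn, has the aryl group and C1 on the same side. C4 has ceased to be a stereocentre, and C8 is now the methylene end of a new vinyl group.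

How high is the barrier to this reorganisation of six carbons?

No structure was relaxed in a solvent: each number there rests on single points at the gas-phase geometries and is set against the gas phase; energies are electronic, at B3LYP-D3(BJ)/def2-SVP, the barrier counted from the minimum at the reactant end of the path; 0.5 kcal/mol or less counts as about the same. The calculation finds a barrier of 31.3 kcal/mol in the gas phase. Acetonitrile lowers the barrier by 0.2 kcal/mol in the conductor-like model and lowers it by 0.6 kcal/mol in SMD: the first counts as about the same as in the gas phase. Toluene lowers the barrier by 0.1 kcal/mol in the conductor-like model and lowers it by 0.4 kcal/mol in SMD: both count as about the same as in the gas phase. Acetonitrile and toluene leave the barrier about where the other does, 0.1 kcal/mol apart, both in the conductor-like model. Charges are IAO charges. The labelled atoms are the six carbons C1, C2, C4, C6, C7 and C8 of the two arms as drawn, and at them C7-C1 forms, C8-C4 breaks, C6-C8 and C4-C2 rise to double bonds, and C7-C6 and C2-C1 drop to single bonds. At the transition state the labelled atoms bear about as much charge, signs aside, as at the reactant end of the path. In every 100 steps computed alike whose labelled atoms bear about as much charge, signs aside, at the transition state, acetonitrile in the conductor-like model lowers the barrier in 51, raises it in 16 and leaves it about the same in 33: this step belongs to the 33 with about the same barrier; in SMD acetonitrile lowers this step's barrier. This step's gas-phase barrier is better taken from ωB97M-V/def2-TZVP, which on the same geometries gives 38.5 kcal/mol.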